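Two bonds change in `c1(Cl)c(ccc(Cl)c1)Oc1c(Cl)[c:7](c(c(Oc2ccc(Cl)cc2Cl)c1)Cl)[O-:3].C=C[CH2:2][Br:4]>>c1(ccc(c(Cl)c1)Oc1c(Cl)[c:7]([O:3][CH2:2]C=C)c(Cl)c(Oc2ccc(Cl)cc2Cl)c1)Cl.[Br-:4]`: O3-C2 forms and C2-Br4 breaks. In kind, the step is a displacement of halide from an alkyl halide by an aryloxide. In the substrate, O3 carries the formal negative charge and is bonded to the ring carbon C7. Both ring carbons next to C7 bear chlorine, and the same ring also bears two dichlorophenoxy groups. In the allyl bromide, C2 is a methylene carbon bonded to Br4 and to a vinyl group. Both changing bonds meet at C2, so this one carbon must take up O3 and give up Br4. What separates O3, C2 and Br4 in the transition state, and which partner gives charge to which?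

The allyl bromide has C2-Br4 measuring 1.97 Å at the reactant end of the path, and the product has O3-C2 measuring 1.46 Å at the end of the path. Between the reacting atoms, the saddle point shows lengths of 1.92 Å for O3-C2 and 2.64 Å for C2-Br4 at the saddle. GFN2-xTB provided the Wiberg bond orders and the charges. What bond orders go with these two lengths? The computation shows O3-C2 with a bond order of 0.38 in the transition state and C2-Br4 with a bond order of 0.36. And what of the bond joining O3 to the ring, drawn single on both sides? This bond appears with O3-C7 with a bond order of 1.32. Now the question of charge: the substrate has given up charge at the saddle point, and the allyl bromide has taken up charge at the saddle point.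

How high does the step climb, and how do its two sides compare? The origin of coordinates and energies is a neural network potential, OrbMol v2. The scale is gas-phase free energy (Grimme's treatment of low modes, 1 atm and 298 K), from the isolated molecules, where nothing else is named. The step from substrate and allyl bromide has a 19.5 kcal/mol barrier. For the two sides of the equation, the calculation arrives at a reaction energy that comes to 10.1 kcal/mol between the isolated, relaxed molecules of both sides. The path was followed from a single initial conformer. The potential was built to copy ωB97M-V in def2-TZVPD. The uphill reaction energy belongs to the gas phase, where nothing solvates the small halide ion; in a polar solvent such an alkylation as a rule runs downhill.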